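Look first at the two molecules as drawn. In `CO[C:4](C)=[C:1]=O`, C4 carries a methoxy group and a methyl group, and it is doubly bonded to C1, which is doubly bonded to its oxygen. In `C1CC1[CH:5]=[O:2]`, C5 carries a hydrogen and a cyclopropyl group, and it is doubly bonded to O2. What has to happen on the way to `CO[C@:4]1(C)[C:1](=O)[O:2][C@@H:5]1C1CC1`? C4-C5 forms and C1-O2 forms, C4-C1 drops to a single bond and C5-O2 drops to a single bond. The product holds a four-membered ring. Now you ask how high the barrier of this step is. Which kind of energy do you quote, and from which point do you count?

Let us settle a convention before any number: what follows is electronic energy at ωB97M-V/def2-TZVP on geometries from B3LYP-D3(BJ)/def2-SVP in the gas phase wherever nothing else is named, with each barrier counted from the separated molecules. On that footing the step stands at a barrier of 16.8 kcal/mol in electronic energy above the separated molecules at ωB97M-V/def2-TZVP//B3LYP-D3(BJ)/def2-SVP in the gas phase. What happens once you include zero-point energy? The step then shows a barrier of 18.1 kcal/mol in electronic energy with zero-point energy above the separated molecules at ωB97M-V/def2-TZVP//B3LYP-D3(BJ)/def2-SVP in the gas phase. Enthalpy comes next, with a barrier of 17.3 kcal/mol in enthalpy above the separated molecules at ωB97M-V/def2-TZVP//B3LYP-D3(BJ)/def2-SVP in the gas phase. Then comes free energy: the harmonic treatment gives a barrier of 31.4 kcal/mol in free energy (harmonic, 1 atm) above the separated molecules at ωB97M-V/def2-TZVP//B3LYP-D3(BJ)/def2-SVP in the gas phase. Treat the low modes after Grimme, and you read a barrier of 31.8 kcal/mol in free energy (low modes after Grimme, 1 atm) above the separated molecules at ωB97M-V/def2-TZVP//B3LYP-D3(BJ)/def2-SVP in the gas phase.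

The standard state of a free energy for dissolved molecules is the fixed concentration, the same for every species, at which that free energy is quoted. Now take that standard state, and the harmonic treatment gives a barrier of 29.5 kcal/mol in free energy (harmonic, 1 M) above the separated molecules at ωB97M-V/def2-TZVP//B3LYP-D3(BJ)/def2-SVP in the gas phase. With the low modes after Grimme, the same standard state gives a barrier of 29.9 kcal/mol in free energy (low modes after Grimme, 1 M) above the separated molecules at ωB97M-V/def2-TZVP//B3LYP-D3(BJ)/def2-SVP in the gas phase.

Up to here every count has started at the separated molecules. What happens if you start from the complex of the two partners? In electronic energy you then have a barrier of 21.3 kcal/mol in electronic energy above the complex of the two partners at ωB97M-V/def2-TZVP//B3LYP-D3(BJ)/def2-SVP in the gas phase. In enthalpy the count from the complex comes to a barrier of 20.6 kcal/mol in enthalpy above the complex of the two partners at ωB97M-V/def2-TZVP//B3LYP-D3(BJ)/def2-SVP in the gas phase. For free energy with the low modes after Grimme, you find a barrier of 23.7 kcal/mol in free energy (low modes after Grimme, 1 M) above the complex of the two partners at ωB97M-V/def2-TZVP//B3LYP-D3(BJ)/def2-SVP in the gas phase. How far apart do the two zeros lie? Counted from the complex of the two partners the barrier in electronic energy at B3LYP-D3(BJ)/def2-SVP in the gas phase is 6.0 kcal/mol higher than counted from the separated molecules. Keep basis-set superposition in mind: with a double-zeta basis, partners that sit close use each other's basis functions, so the complex and the saddle point both come out a few kcal/mol too low relative to the separated molecules.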